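How high is the barrier for `c1c(N2CCN(c3nc4c([nH]3)[n:1]cc(c4)C)CC2)ccc(C)c1Cl.C[CH2:8][Br:2]>>Cc1c(cc(N2CCN(CC2)c2nc3c([n+:1]([CH2:8]C)cc(C)c3)[nH]2)cc1)Cl.[Br-:2]`, and how long are N1-C8 and C8-Br2 at the saddle point?

Working from the structures alone, the forecaster pictured N1 attacking C8 from the back side and bromide leaving. The drawing shows a substitution of halide by a pyridine-type ring nitrogen.

Let us look at the drawing patiently. N1 stands in the six-membered ring of the fused system, and the neighbouring five-membered ring carries a hydrogen on nitrogen. C8 is the methylene carbon of the bromoethane, bonded to Br2. Two bonds change here: N1-C8 forms and C8-Br2 breaks. In the product N1 bears the ethyl group and a formal positive charge, and Br2 appears as bromide.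

The forecaster reasoned that two neutral partners would become a cation and an anion. It argued that only the attraction within that pair would pay for separating the charges. The forecaster concluded that this cost would push the barrier up and make the transition state late.

It also judged the substrate a better nucleophile than a plain pyridine. It thought the fused imidazole ring and the piperazine nitrogen would push electron density into the ring system. The forecaster reasoned that this large polarizable molecule should stabilize the positive charge well. The forecaster expected the extra methyl group on C8 to raise the barrier by hindering that carbon. The forecaster guessed a barrier from these arguments.

For the geometry, a late transition state should mean a strongly stretched C8-Br2. The forecaster expected N1-C8 to be fairly advanced.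

Now let us turn to the calculation. The energies and structures rest on OrbMol v2, a neural network potential. Barriers count from the partners' complex, as gas-phase free energy (low modes after Grimme, at 298 K and 1 atm), unless noted.

For this step the calculation arrives at a 32.9 kcal/mol barrier. The blind guess of 26.0 kcal/mol for the barrier lay 6.9 kcal/mol too low. The path began from one starting conformer.

Next, the transition state itself. GFN2-xTB provided both the charges and the Wiberg bond orders. The saddle point shows N1-C8 with a bond order of 0.36 at the transition state and C8-Br2 with a bond order of 0.52. The geometry around C8 has N1-C8-Br2 at 165° in the transition state.

Now the lengths, taking the new bond in the product as the reference. The product has N1-C8 at 1.48 Å at the path's product end. The computed saddle point has N1-C8 measuring 1.96 Å at the saddle. The guess of 2.00 Å for N1-C8 ended up 0.04 Å too long.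

On the bromine side, the reactant shows a C8-Br2 separation of 1.95 Å at the start of the path, and the saddle point shows C8-Br2 of length 2.52 Å at the transition state. The guess of 2.55 Å for C8-Br2 came out 0.03 Å too long. The potential aims to copy ωB97M-V with def2-TZVPD.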